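The forecaster saw the structures and the bonds that change. It saw no number: no length, no charge, no energy. I begin from the same place. The step as drawn: `Fc1ccc([N:7]=[N+:3]=[N-:1])cc1.CCO[C:4](C)=[CH2:8]>>CCO[C@:4]1(C)[N:1]=[N:3][N:7](c2ccc(F)cc2)[CH2:8]1`.

The step drawn here, read from left to right, is a 1,3-dipolar cycloaddition of an azide to an alkene.

Partner A is `[N-:1]=[N+:3]=[N:7]c1ccc(F)cc1`, which bears N1, N3 and N7, and partner B is `[CH2:8]=[C:4](C)OCC`, which bears C4 and C8.

I read the drawing before anything else. N7 bears the aryl ring with its fluorine. N3 is the central nitrogen and carries the formal plus charge. N1 is the terminal nitrogen and carries the formal minus charge. C4 carries the ethoxy group and a methyl group. C8 is the methylene end. Two bonds form: N7-C8 and N1-C4. A ring of five atoms closes, made of N1, N3, N7, C8 and C4. In the drawing, N7-N3 drops to a single bond and C8-C4 drops to a single bond. That much I can commit to from the structures.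

Next comes what the forecaster made of them. The forecaster reasoned that the oxygen of the ethoxy group pushed density onto C8. It mistook N7 for the electrophilic end of partner A and N1 for the nucleophilic end, though in an azide the substituted nitrogen is the nucleophilic end and the terminal nitrogen the electrophilic one. On that premise, the strongest new contact should form between C8 and N7. The forecaster mistakenly thought that N1 and C4 were both relatively electron-rich, though they are the less electron-rich ends of the azide and the alkene. In its view, N1-C4 should therefore lag behind. The forecaster expected N7-C8 to be the shorter partial bond at the transition state and N1-C4 the longer one. For the climb, it reasoned that partner A had to bend and that its cumulated system had to be disrupted. The ring with its fluorine should offer only mild stabilization. Those costs should set the height of the barrier. Both partial bonds should still be long at the saddle point. Partner A should be only partly bent. Ring formation was expected to release a great deal of energy, so the forecaster concluded that the transition state would be early.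

Now I open the calculation. The path runs in one stage. The saddle point carries a single imaginary frequency of 399i cm-1. I look at that motion next. N7-C8 makes up 45% of the stretching of the two forming bonds in the imaginary mode, and N1-C4 makes up 55% of the stretching of the two forming bonds in the imaginary mode.

I go to the geometry. The optimised structure has N7-C8 measuring 2.12 Å at the transition state. The forecast of 2.20 Å for N7-C8 turned out 0.08 Å too long, which counts as a hit. The second new contact comes with N1-C4 measuring 2.14 Å. The forecast of 2.55 Å for N1-C4 turned out 0.41 Å too long. In the finished ring I find N7-C8 measuring 1.45 Å at the product end of the path and N1-C4 measuring 1.50 Å.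

Now I turn to bonding. By bond order is meant the Wiberg bond order in the IAO basis, by charge the IAO charge, at B3LYP-D3(BJ)/def2-SVP. Inside the partners, the saddle point has a bond order of 1.35 for N7-N3 at the transition state, a bond order of 2.07 for N1-N3 and a bond order of 1.43 for C8-C4. Between them I find a bond order of 0.35 for N7-C8 and a bond order of 0.34 for N1-C4. N7-C8 has covered 36% of the way to its product bond order, and N1-C4 has covered 36% of the way to its product bond order. On average the two forming bonds stand at 36% of their change in bond order. The blind forecast that the transition state would be early holds: this is an early transition state.

Charge comes next. Partner A has taken up 0.15 e of charge at the transition state, and partner B has given up 0.15 e of charge at the transition state.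

I keep energy for the end. The setting, unless another is named: electronic energy, ωB97X-D/def2-TZVP//B3LYP-D3(BJ)/def2-SVP, the gas phase, with a barrier measured from the separated molecules. For the whole step, the calculation has a reaction energy that comes to -25.5 kcal/mol between the separate, relaxed molecules of the two sides, in electronic energy at ωB97X-D/def2-TZVP//B3LYP-D3(BJ)/def2-SVP in the gas phase. Getting the partners into shape has a price, and the electronic distortion energy of partner A at B3LYP-D3(BJ)/def2-SVP in the gas phase, 26.6 kcal/mol, is larger than that of partner B, 9.5 kcal/mol. The 26.6 kcal/mol of electronic energy to distort partner A, the 9.5 kcal/mol of electronic energy to distort partner B and the electronic interaction energy of -17.5 kcal/mol between them add up to the barrier of 18.6 kcal/mol in electronic energy above the separated molecules at B3LYP-D3(BJ)/def2-SVP in the gas phase. One height remains, and I settle it now: the step faces a 26.9 kcal/mol barrier above the separated molecules, in electronic energy at ωB97X-D/def2-TZVP//B3LYP-D3(BJ)/def2-SVP in the gas phase. The blind forecast of 23.0 kcal/mol for the barrier in electronic energy above the separated molecules at ωB97X-D/def2-TZVP//B3LYP-D3(BJ)/def2-SVP in the gas phase turned out 3.9 kcal/mol too low.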